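The azide `CC[N:8]=[N+:4]=[N-:3]` offers three nitrogens in a row: N8 bears the ethyl group, N4 stands in the middle, and the terminal N3 carries no substituent at all. The alkene `C[C:5](C)=[CH:9][N+](=O)[O-]` offers two carbons: C5 carries two methyl groups, and C9 carries one hydrogen and the nitro group. Both ends of the nitrogen chain must find a carbon, and two pairings are open. Each pairing makes two new bonds and closes a five-membered ring of N8, N4, N3, C5 and C9, and in each of these rings C5-C9 and N8-N4 drop to single bonds. On the nitro-bearing carbon at terminal nitrogen path, `CC[N:8]=[N+:4]=[N-:3].C[C:5](C)=[CH:9][N+](=O)[O-]>>CC[N:8]1[N:4]=[N:3][C@H:9]([N+](=O)[O-])[C:5]1(C)C`, N8-C5 forms and N3-C9 forms. The ethyl-bearing nitrogen then stands directly on the carbon with the two methyl groups, and the nitro group stands on the carbon joined to the bare N3. On the nitro-bearing carbon at substituted nitrogen path, `CC[N:8]=[N+:4]=[N-:3].C[C:5](C)=[CH:9][N+](=O)[O-]>>CC[N:8]1[N:4]=[N:3][C:5](C)(C)[C@@H:9]1[N+](=O)[O-]`, the pairing is crossed: N8-C9 forms and N3-C5 forms. Here the nitro-bearing carbon is joined to the ethyl-bearing nitrogen, and the carbon with the two methyl groups is joined to the bare N3.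

The forecaster reasoned that an electron-rich azide would meet an electron-poor alkene here. The forecaster mistook N3 for the nucleophilic end of the azide and N8 for the less nucleophilic end, though in an azide the nucleophilic end is the substituted nitrogen, here N8. The forecaster thought that C5, the carbon remote from the nitro group, would be the site of nucleophilic attack. In the forecaster's view N3 should bond to C5 and N8 to C9. From that mistaken ranking of the two nitrogens, the forecaster judged that the other pairing would be electronically mismatched. The forecaster argued that the ethyl group and the two methyl groups would also get in each other's way on that other path, with the two groups on adjacent ring atoms. The forecaster expected that the nitro-bearing carbon at substituted nitrogen path would have the lower barrier, by a clear margin.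

Unless something else is named, an energy here is an electronic energy at ωB97M-V/def2-TZVP on geometries from B3LYP-D3(BJ)/def2-SVP in the gas phase, and a barrier is counted from the separated molecules. The blind forecast that the nitro-bearing carbon at substituted nitrogen path would have the lower barrier does not hold: the barrier in electronic energy above the separated molecules at ωB97M-V/def2-TZVP//B3LYP-D3(BJ)/def2-SVP in the gas phase on the nitro-bearing carbon at substituted nitrogen path, 19.7 kcal/mol, is higher than that on the nitro-bearing carbon at terminal nitrogen path, 17.8 kcal/mol. The margin: the blind forecast of 4.0 kcal/mol for the gap by which the nitro-bearing carbon at substituted nitrogen path would lie below the other, both barriers taken in electronic energy above the separated molecules at ωB97M-V/def2-TZVP//B3LYP-D3(BJ)/def2-SVP in the gas phase, came out 5.9 kcal/mol too large.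

What do the two saddle points look like? The bond orders are of Wiberg's kind, in the IAO basis and the charges are IAO charges, at B3LYP-D3(BJ)/def2-SVP. In the calculation, the transition state is early in both paths. For the pairing of N8 with C5 and of N3 with C9, N8-C5 has covered 40% of the way to its product bond order at the transition state of the nitro-bearing carbon at terminal nitrogen path, and N3-C9 has covered 33% of the way to its product bond order. In the crossed pairing, N8-C9 has covered 33% of the way to its product bond order at the transition state of the nitro-bearing carbon at substituted nitrogen path, and N3-C5 has covered 43% of the way to its product bond order.

With both saddle points in view, the two paths can be weighed. The nitro-bearing carbon at terminal nitrogen path is favoured over the nitro-bearing carbon at substituted nitrogen path, of the paths computed, and the barrier in electronic energy above the separated molecules at ωB97M-V/def2-TZVP//B3LYP-D3(BJ)/def2-SVP in the gas phase of the nitro-bearing carbon at terminal nitrogen path lies 1.9 kcal/mol below that of the nitro-bearing carbon at substituted nitrogen path.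

The charges on the reacting atoms set the two saddle points side by side. The calculation places N8 with a charge of -0.19 e at the transition state of the nitro-bearing carbon at terminal nitrogen path, C5 with a charge of 0.09 e and C9 with a charge of -0.14 e. The crossed pairing has N8 with a charge of -0.17 e at the transition state of the nitro-bearing carbon at substituted nitrogen path, C9 with a charge of -0.09 e and C5 with a charge of 0.06 e. At the bare end of the nitrogen chain, the charge on N3 at the transition state of the nitro-bearing carbon at terminal nitrogen path, -0.15 e, is more positive than that at the transition state of the nitro-bearing carbon at substituted nitrogen path, -0.18 e.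

The two ring products come next, each with its nitro group on a different neighbour: the reaction energy in electronic energy between the separate, relaxed molecules of the two sides at ωB97M-V/def2-TZVP//B3LYP-D3(BJ)/def2-SVP in the gas phase on the nitro-bearing carbon at terminal nitrogen path, -29.2 kcal/mol, is higher than that on the nitro-bearing carbon at substituted nitrogen path, -34.7 kcal/mol.

The barriers can also be read with the method of the geometries: the barrier in electronic energy above the separated molecules at B3LYP-D3(BJ)/def2-SVP in the gas phase on the nitro-bearing carbon at substituted nitrogen path, 13.0 kcal/mol, and that on the nitro-bearing carbon at terminal nitrogen path, 12.5 kcal/mol, are about the same.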